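Start with what you can read off the reaction as drawn, `C/[N+:5]([O-:9])=[CH:2]/c1cccc(Cl)c1.FC(F)(F)[C:4]#[CH:6]>>C[N:5]1[O:9][CH:6]=[C:4](C(F)(F)F)[C@@H:2]1c1cccc(Cl)c1`: a methyl group stands on N5, a chlorine-bearing phenyl ring on C2, and a trifluoromethyl group on C4. As drawn, from left to right, this step is a 1,3-dipolar cycloaddition of a nitrone to an alkyne.

What is each molecule? On the left you have the nitrone, an open chain of three reacting atoms: C2, N5 and O9. C2 is joined to N5 by a double bond and carries one hydrogen besides the phenyl ring, whose chlorine stands meta to C2. N5 bears a formal positive charge, and O9, bonded to N5 alone, bears a formal negative charge. The partner is a terminal alkyne: C4 and C6 share a triple bond, and C6 carries one hydrogen.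

Which bonds change? Two bonds form, one at each end of that three-atom chain. C2-C4 joins the carbon of the nitrone to the alkyne carbon with the trifluoromethyl group. O9-C6 joins the oxygen to the alkyne carbon with the hydrogen. C2-N5 drops to a single bond, and C4-C6 drops to a double bond. At the saddle point, the reacting atoms C2, C4, C6, O9 and N5 form a ring of five atoms.

What do you have in the product? You have a five-membered ring of nitrogen, oxygen and three carbons, drawn with no formal charges. C2 now bears four different groups and is drawn as a stereocentre.

On geometries from B3LYP-D3(BJ)/def2-SVP throughout: electronic energies in the gas phase, with barriers from the separated molecules. This step's barrier reads 13.4 kcal/mol at B3LYP/def2-SVP and 4.8 kcal/mol at B3LYP-D3(BJ)/def2-SVP, a move by -8.6 kcal/mol. That move has a median of -7.7 kcal/mol in its class (194 steps computed alike) and runs from -9.1 kcal/mol to -6.1 kcal/mol in eight of ten: this step lies inside that span. The barrier at B3LYP/def2-SVP with the class's median added came within 1.6 kcal/mol of the barrier at B3LYP-D3(BJ)/def2-SVP in eight of ten or more of these steps: allow for as much on a next step of the class. This step's own sum, 5.7 kcal/mol, misses its barrier at B3LYP-D3(BJ)/def2-SVP by 0.9 kcal/mol: within the allowance.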